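`C[C:6](C)=[N+:1]=[N-:5].C[C:2]#[C:3]c1cccnc1`

I start with the groups. C6 carries two methyl groups and is bonded to N1, which is bonded to N5. On the alkyne, C2 carries a methyl group and C3 carries a pyridine ring. Neither alkyne carbon has a hydrogen. Here is the step as drawn: `C[C:6](C)=[N+:1]=[N-:5].C[C:2]#[C:3]c1cccnc1>>C[C:6]1(C)[N:1]=[N:5][C:2](C)=[C:3]1c1cccnc1`. The step drawn here, read from left to right, is a 1,3-dipolar cycloaddition of a diazo compound to an alkyne. Two bonds form: C6-C3 and N5-C2. At the transition state the reacting atoms form a ring of five atoms. In the product, N1 and N5 sit in that ring, joined by a double bond. C6 is a ring carbon with both methyl groups still on it.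

What should the barrier be, from the structures alone? The forecaster reasoned that two alkyl groups on the diazo carbon would make a strongly electron-rich dipole. That should lower the barrier against an alkyne conjugated to an aryl ring. The forecaster thought an internal alkyne would push the other way. A quaternary carbon forming at C6 next to C3 should cost something as well.

And the reaction energy? The forecaster argued that two pi bonds would be traded for two new sigma bonds. That trade should make the step exothermic. The forecaster judged that the new ring would offer a limited gain. The quaternary centre should also take something back.

Now I want numbers, so I fix the convention. The level is ωB97M-V/def2-TZVP//B3LYP-D3(BJ)/def2-SVP in the gas phase, the energies are given in electronic energy and a barrier is counted from the separated molecules, unless something else is named. I begin at the saddle point, which carries a barrier that comes to 12.5 kcal/mol in electronic energy above the separated molecules at ωB97M-V/def2-TZVP//B3LYP-D3(BJ)/def2-SVP in the gas phase. The blind forecast of 16.0 kcal/mol for the barrier in electronic energy above the separated molecules at ωB97M-V/def2-TZVP//B3LYP-D3(BJ)/def2-SVP in the gas phase lies 3.5 kcal/mol over the calculated value.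

I go through the kinds of energy one at a time. Next comes a barrier that comes to 13.7 kcal/mol in electronic energy with zero-point energy above the separated molecules at ωB97M-V/def2-TZVP//B3LYP-D3(BJ)/def2-SVP in the gas phase. The enthalpy of activation is the heat taken up at constant pressure in going from the separated molecules to the saddle point. For this step I write down a barrier that comes to 13.0 kcal/mol in enthalpy above the separated molecules at ωB97M-V/def2-TZVP//B3LYP-D3(BJ)/def2-SVP in the gas phase.

Free energy is the next stop. The harmonic treatment comes first, and the saddle point stands at a barrier that comes to 27.4 kcal/mol in free energy (harmonic, 1 atm) above the separated molecules at ωB97M-V/def2-TZVP//B3LYP-D3(BJ)/def2-SVP in the gas phase. Going from electronic energy to free energy (harmonic, 1 atm) at B3LYP-D3(BJ)/def2-SVP in the gas phase raises the barrier, counted from the separated molecules, by 14.9 kcal/mol. Now the low modes. I note a barrier that comes to 27.5 kcal/mol in free energy (low modes after Grimme, 1 atm) above the separated molecules at ωB97M-V/def2-TZVP//B3LYP-D3(BJ)/def2-SVP in the gas phase. Then the standard state. That brings me to a barrier that comes to 25.5 kcal/mol in free energy (harmonic, 1 M) above the separated molecules at ωB97M-V/def2-TZVP//B3LYP-D3(BJ)/def2-SVP in the gas phase. Beside it I set a barrier that comes to 25.6 kcal/mol in free energy (low modes after Grimme, 1 M) above the separated molecules at ωB97M-V/def2-TZVP//B3LYP-D3(BJ)/def2-SVP in the gas phase.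

The level of theory is my last variable. Keeping the structures of the saddle point and of the minima on both sides as B3LYP-D3(BJ)/def2-SVP gave them, the barrier in electronic energy above the separated molecules in the gas phase is 9.6 kcal/mol at B3LYP-D3(BJ)/def2-SVP, 11.7 kcal/mol at M06-2X/6-31G(d), 12.7 kcal/mol at ωB97X-D/6-311+G(d,p) and 12.5 kcal/mol at ωB97M-V/def2-TZVP. I take one functional against the geometry's own level. From B3LYP-D3(BJ)/def2-SVP to M06-2X/6-31G(d)//B3LYP-D3(BJ)/def2-SVP the barrier, counted from the separated molecules, rises by 2.1 kcal/mol; both barriers are in electronic energy in the gas phase. Then I take the other. From B3LYP-D3(BJ)/def2-SVP to ωB97X-D/6-311+G(d,p)//B3LYP-D3(BJ)/def2-SVP the barrier, counted from the separated molecules, rises by 3.1 kcal/mol; both barriers are in electronic energy in the gas phase.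

Where does the step lead? The path ends with a reaction energy that comes to -52.5 kcal/mol in electronic energy between the minima at the two ends of the path at ωB97M-V/def2-TZVP//B3LYP-D3(BJ)/def2-SVP in the gas phase. Beside it stands a reaction energy that comes to -45.6 kcal/mol in electronic energy between the minima at the two ends of the path at B3LYP-D3(BJ)/def2-SVP in the gas phase. The separated molecules give a reaction energy that comes to -58.5 kcal/mol in electronic energy between the separate, relaxed molecules of the two sides at ωB97M-V/def2-TZVP//B3LYP-D3(BJ)/def2-SVP in the gas phase. The blind forecast of -40.0 kcal/mol for the reaction energy in electronic energy between the separate, relaxed molecules of the two sides at ωB97M-V/def2-TZVP//B3LYP-D3(BJ)/def2-SVP in the gas phase lies 18.5 kcal/mol over the calculated value.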